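Groups on the reacting atoms, read off `[H]/[N:9]=[C:3](\C)N.CN[CH2:2][NH2:5]>>[H]/[N:5]=[CH:2]/NC.C[CH:3](N)[NH2:9]`: C3 carries a methyl group and an amino group, and its double bond runs to N9, which has one hydrogen; C2, in a separate molecule, is a methylene carbon carrying a methylamino group and N5, an amino nitrogen. The bonds that change in this step: a carbon-hydrogen bond forms, a hydrogen-nitrogen bond forms, a carbon-hydrogen bond breaks, a hydrogen-nitrogen bond breaks, a carbon-nitrogen single bond becomes a double bond and a carbon-nitrogen double bond becomes a single bond; the members of its class, steps that start from two molecules, drawn from a public data set and recomputed here, share this pattern. In the steps of one class the same bonds change and the same ones share an atom; the members have at most 9 non-hydrogen atoms. The molecule holding C3 is an amidine, one carbon with two nitrogens, one of them double-bonded; the other molecule is a diamine with both nitrogens single-bonded to C2. H2 leaves C2 for C3: H2-C2 breaks and the new bond C3-H2 forms. H5 leaves N5 for N9: H5-N5 breaks and the new bond N9-H5 forms. C2-N5 rises to a double bond and C3-N9 drops to a single bond. At the saddle point the reacting atoms form a ring of six atoms. New in the products: an amidine with its double bond between C2 and N5, each of these two atoms bearing one hydrogen, and a saturated C3 bearing the former H2, the methyl group and two amino nitrogens, one of them N9 with the former H5. Barriers from the separated molecules, in electronic energy, in the gas phase, on geometries optimised at B3LYP-D3(BJ)/def2-SVP. Between M06-2X/def2-TZVP and ωB97M-V/def2-TZVP this step's barrier moves by +1.3 kcal/mol: from 43.7 kcal/mol to 45.0 kcal/mol. Over 33 steps of the class, computed alike, that change has a median of +0.9 kcal/mol; its middle eight tenths run from -0.1 kcal/mol to +1.4 kcal/mol: this step lies inside that span. The class's median move, +0.9 kcal/mol, is smaller than the allowance, so it is the allowance that counts; for a next step computed alike expect the barrier at ωB97M-V/def2-TZVP within 1.0 kcal/mol of its barrier at M06-2X/def2-TZVP plus the class's median: eight of ten or more of the counted steps lay inside. With nothing added this step's barriers at M06-2X/def2-TZVP and at ωB97M-V/def2-TZVP lie 1.3 kcal/mol apart; adding the median gives 44.6 kcal/mol and leaves 0.4 kcal/mol: within the allowance. This step belongs to the 33 steps counted.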